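`CC[N+:4](=[CH2:7])[O-:6].CO/[CH:5]=[CH:2]/C>>CC[N:4]1[CH2:7][C@H:5](OC)[C@@H:2](C)[O:6]1`

`CC[N+:4](=[CH2:7])[O-:6].C/[CH:2]=[CH:5]/C(F)(F)F>>CC[N:4]1[CH2:7][C@H:5](C(F)(F)F)[C@@H:2](C)[O:6]1`

Each of the two reactions drawn here, read from left to right, is a 1,3-dipolar cycloaddition of a nitrone to an alkene.

The single change between the two structures is the group on C5 of the alkene: a methoxy group in the methoxy member, a trifluoromethyl group in the trifluoromethyl member. The nitrone is the same molecule in both reactions. Its nitrogen N4 carries an ethyl group and a formal positive charge, is double-bonded to the methylene carbon C7, and is single-bonded to O6, which bears the formal negative charge. The double-bonded carbons of the alkene are C5 and C2, and C2 carries a methyl group in both members. Two bonds form, C7-C5 and O6-C2. C7-N4 drops to a single bond, and C5-C2 drops to a single bond. None of the drawn bonds breaks. C5 is one end of the new bond C7-C5, so the changed group stands directly on an atom that gains a bond, and C2 is the neighbouring ring atom. Each product is a saturated ring of five atoms, an isoxazolidine, running N4, C7, C5, C2, O6 and back to N4. The ethyl group stands on N4, the methyl group on C2 and the varied group on C5, and neither formal charge remains.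

Electronic energy and the gas phase apply to every barrier here; no structure is optimised anew for either level: the geometries are those of B3LYP-D3(BJ)/def2-SVP; either member's barrier starts from the separated molecules; a gap is called only where it is larger than 1.0 kcal/mol. Each member's transition state is the endo one; the exo paths are not compared here. Endo and exo go by the alkene's methyl group here, and not by its trifluoromethyl or ether group. At B3LYP-D3(BJ)/def2-SVP one finds a barrier of 15.4 kcal/mol for the methoxy member and of 5.7 kcal/mol for the trifluoromethyl member: the two lie 9.7 kcal/mol apart, and the trifluoromethyl member has the lower barrier. The methoxy member comes to a barrier of 20.4 kcal/mol at B3LYP-D3(BJ)/def2-TZVP, the trifluoromethyl member to one of 11.7 kcal/mol; the gap is 8.7 kcal/mol, and the lower barrier is the trifluoromethyl member's. Going from B3LYP-D3(BJ)/def2-SVP to B3LYP-D3(BJ)/def2-TZVP, the barrier of the methoxy member moves by +5.0 kcal/mol, that of the trifluoromethyl member by +6.0 kcal/mol; taken as the trifluoromethyl member's barrier less the methoxy member's, the gap is -9.7 kcal/mol at B3LYP-D3(BJ)/def2-SVP and -8.7 kcal/mol at B3LYP-D3(BJ)/def2-TZVP, a move of 1.0 kcal/mol. For the 211 pairs counted in this class, which 286 reactions make up, the same change of level moves a barrier by 5.3 kcal/mol in the median and a pair's gap by 0.4 kcal/mol, sizes without sign; eight of ten gaps move by 1.0 kcal/mol or less; among the 136 pairs with a called gap at B3LYP-D3(BJ)/def2-SVP the order is the same at B3LYP-D3(BJ)/def2-TZVP for 117, the other way round for 2 and too close to call for 17; this pair is one of those counted. Turning to a further pair of the class, the gap at B3LYP-D3(BJ)/def2-TZVP is estimated as the gap at B3LYP-D3(BJ)/def2-SVP, plus or minus 1.0 kcal/mol in eight cases of ten; a barrier by itself moves by 5.3 kcal/mol in the median, at least twice as far as a gap (0.4 kcal/mol); these numbers leave aside how near either level comes to the truth. Here the gap moves by 1.0 kcal/mol, which is within the allowance of 1.0 kcal/mol; the pair's order holds: the trifluoromethyl member has the lower barrier at B3LYP-D3(BJ)/def2-SVP and at B3LYP-D3(BJ)/def2-TZVP.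

How often such an estimate holds was counted on some computed cases of the class; for further cases it may hold less often.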